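Which groups sit on the reacting atoms, as the structures are drawn? The whole step reads `COC(=O)[C:1]#[N+:7][N-:6]C.N#C[C:8]#[CH:4]>>COC(=O)[c:1]1[n:7][n:6](C)[c:8](C#N)[cH:4]1`.

The step drawn here, read from left to right, is a 1,3-dipolar cycloaddition of a nitrile imine to an alkyne.

What does the nitrile imine carry? In `COC(=O)[C:1]#[N+:7][N-:6]C` the reacting chain runs C1, N7, N6. C1 carries a methyl ester group through its carbonyl carbon and is joined to N7 by a triple bond. N7 has a positive formal charge and no substituent beyond its two neighbours in the chain. N6 has a negative formal charge, is joined to N7 by a single bond and carries a methyl group.

What does the alkyne carry? In `N#C[C:8]#[CH:4]` C8 and C4 are joined by a triple bond. C8 carries the cyano group and C4 a hydrogen atom. The two ends of this triple bond differ, and so do the two ends of the chain in the nitrile imine, so the drawing has to say which end meets which.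

Which bonds are new? Two bonds form. C1-C4 joins the ester-bearing carbon to the hydrogen-bearing carbon of the alkyne, and N6-C8 joins the methyl-bearing nitrogen to the cyano-bearing carbon. Nothing breaks in the step as drawn.

What shape has the saddle point between the two sides? There the reacting atoms C1, C4, C8, N6 and N7 form a ring of five atoms.

What is new in the product? `COC(=O)[c:1]1[n:7][n:6](C)[c:8](C#N)[cH:4]1` is closed through both new bonds. The triple bonds C1-N7 and C4-C8 of the partners now stand as ring bonds, and N7-N6 is a ring bond too. The formal charges on N7 and N6 are gone, and N7 carries no substituent.

Both barriers are electronic energies in the gas phase, counted from the complex of the two partners, on geometries from B3LYP-D3(BJ)/def2-SVP. Counted from the separated molecules this step's barrier at B3LYP-D3(BJ)/def2-SVP is negative, -1.1 kcal/mol: the two first bind to a complex 6.2 kcal/mol below them, and the saddle point still lies below where they started; so the barriers here count from that complex. The depth of the complex is no sharp number here: in a double-zeta basis close partners borrow each other's basis functions, and that lowers both the complex and the transition state by a few kcal/mol against the separated molecules.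

5.1 kcal/mol at B3LYP-D3(BJ)/def2-SVP, 6.2 kcal/mol at B3LYP-D3(BJ)/def2-TZVP: this step's barrier moves by +1.1 kcal/mol between the two. Over 153 steps of the class, computed alike, that change has a median of +0.8 kcal/mol; its middle eight tenths run from 0.0 kcal/mol to +1.3 kcal/mol: this step lies inside that span. In eight of ten or more of these steps the class's median, added to the barrier at B3LYP-D3(BJ)/def2-SVP, gave the barrier at B3LYP-D3(BJ)/def2-TZVP to within 0.8 kcal/mol: on a next step of the class computed alike allow for that much. This step's own sum, 5.9 kcal/mol, misses its barrier at B3LYP-D3(BJ)/def2-TZVP by 0.3 kcal/mol: within the allowance; with nothing added the two barriers lie 1.1 kcal/mol apart; this step is one of the 153 steps counted.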